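The bonds to be made and broken can be read from the drawn reaction, `C[S@@+:4]([CH2-:1])[CH2:5][CH2:6]c1ccco1>>C[S:4][CH3:1].c1coc([CH:6]=[CH2:5])c1`. H6-C1 forms, while H6-C6 and C5-S4 break. The left side is a single molecule, `[CH2-:1][S@+:4](C)[CH2:5][CH2:6]c1ccco1`. Its sulfur S4 carries a formal positive charge and three carbons: a methyl group, the methylene carbon C1 with a formal negative charge, and C5 of a two-carbon chain. The other chain carbon, C6, bears the furan ring and, among its hydrogens, H6. The right side is two neutral molecules, `C[S:4][CH3:1]` and `[CH2:5]=[CH:6]c1ccco1`. There C1 holds the former H6, S4 keeps the methyl group and C1, and C6-C5 rises to a double bond. As drawn, from left to right, this step is an alpha',beta elimination of a free sulfonium ylide over five centres, the ylide carbon taking the beta hydrogen, giving an alkene and a sulfide.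

The saddle point and the minima on both sides were optimised at B3LYP-D3(BJ)/def2-SVP, and each further level discussed here is a single point on those geometries. Two questions are open. How high is the barrier to this transfer and loss of sulfur, and how far does that number differ from level to level? What does the reaction energy come to at each level? Here the level is B3LYP-D3(BJ)/def2-SVP in the gas phase, energies are told in electronic energy and a barrier is measured from the reactant at its lowest located minimum, save where something else is named. On the geometry's own level the step has a 6.2 kcal/mol barrier at B3LYP-D3(BJ)/def2-SVP in the gas phase, in electronic energy, above the reactant at its lowest located minimum. Between its two sides the calculation finds a -35.6 kcal/mol reaction energy at B3LYP-D3(BJ)/def2-SVP in the gas phase, in electronic energy, between the separate, relaxed molecules of the two sides.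

The two levels that differ from this one in the basis set alone come next. The first of them gives the step a 7.1 kcal/mol barrier at B3LYP-D3(BJ)/6-31G(d)//B3LYP-D3(BJ)/def2-SVP in the gas phase, in electronic energy, above the reactant at its lowest located minimum. Its counterpart for the two sides is a -38.3 kcal/mol reaction energy at B3LYP-D3(BJ)/6-31G(d)//B3LYP-D3(BJ)/def2-SVP in the gas phase, in electronic energy, between the separate, relaxed molecules of the two sides. From B3LYP-D3(BJ)/def2-SVP to B3LYP-D3(BJ)/6-31G(d)//B3LYP-D3(BJ)/def2-SVP the barrier, counted from the reactant at its lowest located minimum, moves by 0.9 kcal/mol: the two values count as about the same; both barriers are in electronic energy in the gas phase. The second of them assigns the step a 9.7 kcal/mol barrier at B3LYP-D3(BJ)/def2-TZVP//B3LYP-D3(BJ)/def2-SVP in the gas phase, in electronic energy, above the reactant at its lowest located minimum. Beside it stands a -33.9 kcal/mol reaction energy at B3LYP-D3(BJ)/def2-TZVP//B3LYP-D3(BJ)/def2-SVP in the gas phase, in electronic energy, between the separate, relaxed molecules of the two sides. From B3LYP-D3(BJ)/def2-SVP to B3LYP-D3(BJ)/def2-TZVP//B3LYP-D3(BJ)/def2-SVP the barrier, counted from the reactant at its lowest located minimum, rises by 3.5 kcal/mol; both barriers are in electronic energy in the gas phase.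

The remaining level shares its basis set with the one just named and differs from it in the functional. For the same saddle point it yields a 12.1 kcal/mol barrier at M06-2X/def2-TZVP//B3LYP-D3(BJ)/def2-SVP in the gas phase, in electronic energy, above the reactant at its lowest located minimum. The two sides are separated by a -33.9 kcal/mol reaction energy at M06-2X/def2-TZVP//B3LYP-D3(BJ)/def2-SVP in the gas phase, in electronic energy, between the separate, relaxed molecules of the two sides. From B3LYP-D3(BJ)/def2-SVP to M06-2X/def2-TZVP//B3LYP-D3(BJ)/def2-SVP the barrier, counted from the reactant at its lowest located minimum, rises by 5.9 kcal/mol; both barriers are in electronic energy in the gas phase.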